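`N#CC[C@@H:4]1[CH:5]=[CH:9][CH2:8][N:3]=[N:7]1`

Two bonds have to break: C4-N7 and C8-N3. They tie the two nitrogen atoms N3 and N7 into the six-membered ring of `N#CC[C@@H:4]1[CH:5]=[CH:9][CH2:8][N:3]=[N:7]1`. The ring carbon C4 also carries the cyanomethyl side chain, which takes no part in the change, while C8 is a plain methylene group. As the ring opens, C4-C5 rises to a double bond and C9-C8 rises to a double bond, whereas C5-C9 drops to a single bond. What remains of the carbon skeleton is the open chain `C=C/C=C/CC#N`. The N3-N7 bond, drawn double in the ring, rises to a triple bond, and the two nitrogen atoms leave as `N#N`. Written out with its labels, the step is `N#CC[C@@H:4]1[CH:5]=[CH:9][CH2:8][N:3]=[N:7]1>>N#CC/[CH:4]=[CH:5]/[CH:9]=[CH2:8].[N:3]#[N:7]`.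

The saddle point and the minima on both sides were optimised at B3LYP-D3(BJ)/def2-SVP, and every further level is a single point on those structures. How high is the barrier of this ring opening, and by how much does the number differ when another level is put on the same set of structures? As a convention for what comes next, energies are given in electronic energy at B3LYP-D3(BJ)/def2-SVP in the gas phase, unless something else is named, and a barrier is counted from the reactant at its lowest located minimum.

The shifts come ahead of the barriers, one named level at a time. In electronic energy in the gas phase, the change from B3LYP-D3(BJ)/def2-SVP to M06-2X/6-31G(d)//B3LYP-D3(BJ)/def2-SVP raises the barrier, counted from the reactant at its lowest located minimum, by 2.9 kcal/mol. In electronic energy in the gas phase, the change from B3LYP-D3(BJ)/def2-SVP to M06-2X/def2-TZVP//B3LYP-D3(BJ)/def2-SVP raises the barrier, counted from the reactant at its lowest located minimum, by 2.4 kcal/mol. In electronic energy in the gas phase, the change from B3LYP-D3(BJ)/def2-SVP to ωB97M-V/def2-TZVP//B3LYP-D3(BJ)/def2-SVP raises the barrier, counted from the reactant at its lowest located minimum, by 3.5 kcal/mol. In electronic energy in the gas phase, the change from B3LYP-D3(BJ)/def2-SVP to ωB97X-D/6-311+G(d,p)//B3LYP-D3(BJ)/def2-SVP raises the barrier, counted from the reactant at its lowest located minimum, by 3.9 kcal/mol. In electronic energy in the gas phase, the change from B3LYP-D3(BJ)/def2-SVP to ωB97X-D/def2-SVP//B3LYP-D3(BJ)/def2-SVP raises the barrier, counted from the reactant at its lowest located minimum, by 5.5 kcal/mol.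

Now the barriers themselves, in the same order of levels. For the loss of the two nitrogen atoms from the ring, the barrier in electronic energy above the reactant at its lowest located minimum in the gas phase, always with the saddle point and the minima on both sides as optimised at B3LYP-D3(BJ)/def2-SVP, comes to 9.4 kcal/mol at B3LYP-D3(BJ)/def2-SVP, 12.3 kcal/mol at M06-2X/6-31G(d), 11.8 kcal/mol at M06-2X/def2-TZVP, 12.9 kcal/mol at ωB97M-V/def2-TZVP, 13.3 kcal/mol at ωB97X-D/6-311+G(d,p) and 14.9 kcal/mol at ωB97X-D/def2-SVP.

What does the step release, counted between the ring and its two fragments? The geometry's own level yields a reaction energy of -32.4 kcal/mol in electronic energy between the separate, relaxed molecules of the two sides at B3LYP-D3(BJ)/def2-SVP in the gas phase. The single points begin with a reaction energy of -31.7 kcal/mol in electronic energy between the separate, relaxed molecules of the two sides at M06-2X/6-31G(d)//B3LYP-D3(BJ)/def2-SVP in the gas phase. Next stands a reaction energy of -37.9 kcal/mol in electronic energy between the separate, relaxed molecules of the two sides at M06-2X/def2-TZVP//B3LYP-D3(BJ)/def2-SVP in the gas phase. The calculation then finds a reaction energy of -36.7 kcal/mol in electronic energy between the separate, relaxed molecules of the two sides at ωB97M-V/def2-TZVP//B3LYP-D3(BJ)/def2-SVP in the gas phase. Then comes a reaction energy of -34.1 kcal/mol in electronic energy between the separate, relaxed molecules of the two sides at ωB97X-D/6-311+G(d,p)//B3LYP-D3(BJ)/def2-SVP in the gas phase. The series closes with a reaction energy of -29.9 kcal/mol in electronic energy between the separate, relaxed molecules of the two sides at ωB97X-D/def2-SVP//B3LYP-D3(BJ)/def2-SVP in the gas phase.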